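In `C/[N:4]=[N+:1](\C)[N-:8]C(=O)CC#N.CS[C:6]#[CH:2]>>CS[C:6]1=[CH:2][N:8](C(=O)CC#N)[N:1](C)[N:4]1C` two bonds have to be made, N4-C6 and N8-C2, and none has to be broken outright. N4-N1 drops to a single bond, and C6-C2 drops from the triple bond of `[CH:2]#[C:6]SC` to a double bond. In `C/[N:4]=[N+:1](\C)[N-:8]C(=O)CC#N`, N1 bears the formal positive charge and N8 the formal negative charge, and the drawn product carries neither. That product holds a five-membered ring of N4, N1, N8, C2 and C6. Methyl groups stand on N4 and N1, the carbonyl chain ending in the cyano group stands on N8, and the methylthio group stands on C6. The step drawn here, read from left to right, is a 1,3-dipolar cycloaddition of an azimine to an alkyne.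

How high is the saddle point between these two ends? From which starting point is that height counted? How far does the number move with the level of theory and with the medium? Unless something else is named, an energy here is an electronic energy at ωB97M-V/def2-TZVP on geometries from B3LYP-D3(BJ)/def2-SVP in the gas phase, and a barrier is counted from the separated molecules. For this saddle point the calculation gives a barrier of 9.5 kcal/mol in electronic energy above the separated molecules at ωB97M-V/def2-TZVP//B3LYP-D3(BJ)/def2-SVP in the gas phase.

The two partners also form a complex at the reactant end of the path, and this minimum offers a second zero. From that minimum the step has a barrier of 15.9 kcal/mol in electronic energy above the complex of the two partners at ωB97M-V/def2-TZVP//B3LYP-D3(BJ)/def2-SVP in the gas phase. The two zeros can also be compared at the level of the geometries. Counted from the complex of the two partners the barrier in electronic energy at B3LYP-D3(BJ)/def2-SVP in the gas phase is 8.8 kcal/mol higher than counted from the separated molecules. One caution: in a basis of this size each partner borrows the other's basis functions once the two are close, which lowers the complex and the transition state by a few kcal/mol against the separated molecules (basis-set superposition).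

The next variable is the level of theory, with all structures held fixed. With the saddle point and the minima on both sides kept as optimised at B3LYP-D3(BJ)/def2-SVP, the barrier in electronic energy above the separated molecules in the gas phase comes to 3.9 kcal/mol at B3LYP-D3(BJ)/def2-SVP, 6.6 kcal/mol at PBE0-D3(BJ)/def2-TZVP, 10.2 kcal/mol at ωB97X-D/6-311+G(d,p), 7.4 kcal/mol at ωB97X-D/def2-SVP and 9.5 kcal/mol at ωB97M-V/def2-TZVP. Each entry can then be set against the level of the geometries. Set against B3LYP-D3(BJ)/def2-SVP, PBE0-D3(BJ)/def2-TZVP//B3LYP-D3(BJ)/def2-SVP raises the barrier, counted from the separated molecules, by 2.7 kcal/mol, both in electronic energy in the gas phase. In the same comparison, set against B3LYP-D3(BJ)/def2-SVP, ωB97X-D/def2-SVP//B3LYP-D3(BJ)/def2-SVP raises the barrier, counted from the separated molecules, by 3.5 kcal/mol, both in electronic energy in the gas phase. The last comparison of this kind concerns the larger basis: set against B3LYP-D3(BJ)/def2-SVP, ωB97X-D/6-311+G(d,p)//B3LYP-D3(BJ)/def2-SVP raises the barrier, counted from the separated molecules, by 6.3 kcal/mol, both in electronic energy in the gas phase.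

The final variable is the medium, taken through two continuum treatments of each of two solvents. For the first solvent, going from the gas phase to a conductor-like polarizable continuum model of acetonitrile at B3LYP-D3(BJ)/def2-SVP, in electronic energy, raises the barrier, counted from the separated molecules, by 4.0 kcal/mol, and going from the gas phase to the SMD (solvation model based on density) continuum model of acetonitrile at B3LYP-D3(BJ)/def2-SVP, in electronic energy, raises the barrier, counted from the separated molecules, by 2.9 kcal/mol. For the second solvent, going from the gas phase to a conductor-like polarizable continuum model of toluene at B3LYP-D3(BJ)/def2-SVP, in electronic energy, raises the barrier, counted from the separated molecules, by 2.1 kcal/mol, and going from the gas phase to the SMD (solvation model based on density) continuum model of toluene at B3LYP-D3(BJ)/def2-SVP, in electronic energy, moves the barrier, counted from the separated molecules, by 0.8 kcal/mol, which counts as about the same.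

Where does the step lead? The step has a -50.0 kcal/mol reaction energy in electronic energy between the minima at the two ends of the path at B3LYP-D3(BJ)/def2-SVP in the gas phase. The path shows a -50.7 kcal/mol reaction energy in electronic energy between the minima at the two ends of the path at ωB97M-V/def2-TZVP//B3LYP-D3(BJ)/def2-SVP in the gas phase.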